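Start with the groups on the reacting atoms, in the step as drawn: `CC(=O)c1ccc([C:9](=[O:2])[N:8](C)[SiH3:3])cc1>>CC(=O)c1ccc(/[C:9]([O:2][SiH3:3])=[N:8]\C)cc1`. The step drawn here, read from left to right, is a 1,3-shift of a silyl group from nitrogen to oxygen.

The molecule on the left is an amide of a benzoic acid. C9 is its carbonyl carbon: it carries O2 through a double bond, N8 through a single bond, and a benzene ring as its third partner. N8 bears no hydrogen. Its three partners are C9, a methyl group and Si3, the silicon of the silyl group, and Si3 carries three hydrogens. O2 has C9 as its one partner. Across the benzene ring from C9, at the para position, stands an acetyl group, a ketone with a carbonyl of its own. The molecule on the right is an isomer of the one on the left, a silyl imidate, with the same atoms joined in another order. Here O2 has two partners, C9 and Si3, and N8 has two, C9 and the methyl group. The Si3-O2 bond is new on this side, and the Si3-N8 bond is gone. N8-C9 rises to a double bond, and C9-O2 drops to a single bond.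

Both levels are run on one set of geometries, from B3LYP-D3(BJ)/def2-SVP; reaction energies are differences between the reactant and the product, each at its lowest located minimum; the energies are electronic, in the gas phase. The reaction energy of this step is 2.0 kcal/mol at M06-2X/def2-TZVP, 3.1 kcal/mol at ωB97M-V/def2-TZVP; the shift is +1.1 kcal/mol. Among the 198 steps counted for this class, the same change of level shifts the reaction energy by +0.9 kcal/mol in the median, by +0.5 kcal/mol to +1.4 kcal/mol in eight of ten; this step is among those counted and lies inside that span. For a further step in this class, its reaction energy at M06-2X/def2-TZVP plus 0.9 kcal/mol stands for the one at ωB97M-V/def2-TZVP, usually to within 0.5 kcal/mol, as far as that span reaches from the median; that margin is on the change of level alone. This step by the rule: 2.0 kcal/mol plus 0.9 kcal/mol comes to 2.9 kcal/mol; the calculation at ωB97M-V/def2-TZVP has 3.1 kcal/mol; the two values lie 0.2 kcal/mol apart, inside the margin.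

How often such an estimate holds was counted on some computed cases of the class; for further cases it may hold less often.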